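`Brc1ccc([N+:3]([CH-:1][CH:7]=[CH2:2])=[CH2:6])cc1`

What changes in the step below, between which atoms, and how high is its barrier?

As drawn, N3 carries three groups: a phenyl ring with a bromine para to N3, the methylene end C6 joined to it by a double bond, and the carbon C1; the reaction reads `Brc1ccc([N+:3]([CH-:1][CH:7]=[CH2:2])=[CH2:6])cc1>>Brc1ccc([N:3]2[CH:1]=[CH:7][CH2:2][CH2:6]2)cc1`. The step drawn here, read from left to right, is a 1,5-electrocyclisation of a C-vinyl azomethine ylide.

The reactant `[CH2:2]=[CH:7][CH-:1][N+:3](=[CH2:6])c1ccc(Br)cc1` has its two formal charges on neighbouring atoms: N3 bears the plus charge and C1 the minus charge. C1 carries one hydrogen and is bonded to C7. C7 also carries one hydrogen and is doubly bonded to C2, the methylene end of the vinyl group. The reacting atoms therefore make up an open chain of five, running C6, N3, C1, C7, C2, with a methylene carbon at each end and the nitrogen in the second position. The phenyl ring and its bromine stay as drawn on both sides of the arrow.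

The two ends of the chain meet: C6-C2 forms, and it is the one new bond of the step. No bond breaks outright. N3-C6 drops to a single bond. C7-C2 drops to a single bond. C1-C7 rises to a double bond.

The product `Brc1ccc([N:3]2[CH:1]=[CH:7][CH2:2][CH2:6]2)cc1` is neutral and holds a new five-membered ring of one nitrogen and four carbons. N3 now bears the phenyl ring and two ring bonds, with no formal charge. C1 and C7 are the two carbons of the ring's double bond, each with one hydrogen, and C2 and C6 are saturated ring carbons, each with two hydrogens.

Counted from the reactant at its lowest located minimum: electronic energies, gas phase, geometries from B3LYP-D3(BJ)/def2-SVP throughout. This step's barrier is 8.9 kcal/mol at B3LYP-D3(BJ)/def2-SVP and 9.4 kcal/mol at B3LYP-D3(BJ)/def2-TZVP: it moves by +0.5 kcal/mol. For that change the class's median is +0.5 kcal/mol over 49 steps computed alike; eight of ten lie between +0.3 kcal/mol and +1.0 kcal/mol; this step lies inside that span. The class's median move, +0.5 kcal/mol, is small: what counts on a next step of this class computed alike is the allowance: the barrier at B3LYP-D3(BJ)/def2-SVP with the median added came within 0.5 kcal/mol of the barrier at B3LYP-D3(BJ)/def2-TZVP in eight of ten or more of these steps. On this step itself 8.9 kcal/mol with the median added gives 9.4 kcal/mol, 0.0 kcal/mol from the 9.4 kcal/mol at B3LYP-D3(BJ)/def2-TZVP: within that allowance; with nothing added the two barriers lie 0.5 kcal/mol apart; this step is one of the 49 steps counted.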